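In `COC/[CH:9]=[CH:2]/[CH2:6][SiH3:7]>>COC[C@H:9]([CH:2]=[CH2:6])[SiH3:7]`, the bond to be made is Si7-C9 and the bond to be broken is Si7-C6. Both belong to the same silicon atom, which carries three hydrogens in the reactant and three in the product. In the reactant Si7 is attached to the methylene carbon C6; C6 is attached to C2, and C2 is joined by the double bond to C9. The remaining substituent on C9 is the methoxymethyl chain, and it stays attached there in both drawn structures. The silyl group therefore changes its carbon: it leaves one end of the three-carbon unit C6, C2, C9 and arrives at the other end. C2 holds the middle of that unit and has no bond to silicon in either drawn structure. The valences have to balance. C6 gives up its bond to silicon and needs a replacement, while C9 takes on a bond to silicon and has to give one up. The double bond supplies both: C2-C9 drops to a single bond and C6-C2 rises to a double bond. Two bond orders thus change in the same step as the two bonds at silicon. The hydrogens stay where they are, with two on C6, one on C2 and one on C9, so the two structures are isomers, and neither bears a formal charge. The ether oxygen and its methyl group stand outside the changing bonds. In the product, C6 is the terminal methylene of a vinyl group, and C9 is a saturated carbon bearing four different groups: hydrogen, silyl, vinyl and methoxymethyl. C9 is therefore a stereocentre in `C=C[C@H]([SiH3])COC`, drawn as one enantiomer, whereas `COC/C=C/C[SiH3]` has none.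

No structure was relaxed in a solvent: each number there rests on single points at the gas-phase geometries and is set against the gas phase; energies are electronic, at B3LYP-D3(BJ)/def2-SVP, the barrier counted from the minimum at the reactant end of the path; 0.5 kcal/mol or less counts as about the same. For the shift of Si7 from C6 to C9, the calculation finds a barrier of 49.2 kcal/mol in the gas phase. Acetonitrile raises the barrier by 0.2 kcal/mol in the conductor-like model and raises it by 0.4 kcal/mol in SMD: both count as about the same as in the gas phase. Toluene raises the barrier by 0.1 kcal/mol in the conductor-like model and raises it by 0.5 kcal/mol in SMD: both count as about the same as in the gas phase. Acetonitrile and toluene leave the barrier about where the other does, 0.1 kcal/mol apart, both in the conductor-like model. Charges are IAO charges. The labelled atoms are Si7, C6, C2 and C9 as drawn: Si7-C9 forms, Si7-C6 breaks, C6-C2 rises to a double bond and C2-C9 drops to a single bond. At the transition state the labelled atoms bear 0.21 e more charge, signs aside, than at the reactant end of the path. Of every 100 steps computed alike whose labelled atoms bear over 0.10 e more charge, signs aside, at the transition state, acetonitrile in the conductor-like model lowers the barrier in 62, leaves it about the same in 21 and raises it in 17: this step is one of the 21 with about the same barrier; in SMD acetonitrile leaves this step's barrier about the same.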